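I begin with the drawing: `[CH:7]#[N+:4][CH2-:3].C[C:1]#[C:6]c1ccccc1F>>C[C:1]1=[C:6](c2ccccc2F)[CH:7]=[N:4][CH2:3]1`. C1 carries a methyl group. C6 carries a phenyl ring with a fluorine on the carbon next to the point of attachment. On the other partner, C7 bears one hydrogen and C3 is a methylene end, with the nitrogen N4 between them. C1 and C6 are the two alkyne carbons.

As drawn, from left to right, this step is a 1,3-dipolar cycloaddition of a nitrile ylide to an alkyne.

Two bonds form: C7-C6 and C3-C1. So the carbon with the aryl ring joins the carbon with the single hydrogen, and the carbon with the methyl group joins the methylene end. I count the product ring: C1, C6, C7, N4 and C3, five atoms. As drawn, that ring holds two double bonds.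

Now the open questions. How high is the barrier to this step? How large is the reaction energy? And how far do these two numbers differ from one level to the next?

I fix the structures now. The saddle point and the minima on both sides come from an optimisation at B3LYP-D3(BJ)/def2-SVP. Every other level is a single point on those structures.

The level here is B3LYP-D3(BJ)/def2-SVP in the gas phase and the kind of energy electronic energy, save where another is named; a barrier is measured from the separated molecules. I start with the level of the optimisation. The calculation gives this step a barrier above the separated molecules, in electronic energy at B3LYP-D3(BJ)/def2-SVP in the gas phase that comes to 8.7 kcal/mol. Between reactants and product stands a -89.9 kcal/mol reaction energy between the separate, relaxed molecules of the two sides, in electronic energy at B3LYP-D3(BJ)/def2-SVP in the gas phase. That pair is my reference.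

Now I change the basis set. Next comes B3LYP-D3(BJ)/6-31G(d). On the same structures, the step has a barrier above the separated molecules, in electronic energy at B3LYP-D3(BJ)/6-31G(d)//B3LYP-D3(BJ)/def2-SVP in the gas phase that comes to 7.2 kcal/mol. Between the two sides I find a -93.8 kcal/mol reaction energy between the separate, relaxed molecules of the two sides, in electronic energy at B3LYP-D3(BJ)/6-31G(d)//B3LYP-D3(BJ)/def2-SVP in the gas phase. I note the shift straight away. Set against B3LYP-D3(BJ)/def2-SVP, B3LYP-D3(BJ)/6-31G(d)//B3LYP-D3(BJ)/def2-SVP lowers the barrier, counted from the separated molecules, by 1.5 kcal/mol, both in electronic energy in the gas phase.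

One level remains, B3LYP/6-31G(d). What does it give for the same saddle point? The step now carries a barrier above the separated molecules, in electronic energy at B3LYP/6-31G(d)//B3LYP-D3(BJ)/def2-SVP in the gas phase that comes to 13.7 kcal/mol. For the two sides I write down a -86.2 kcal/mol reaction energy between the separate, relaxed molecules of the two sides, in electronic energy at B3LYP/6-31G(d)//B3LYP-D3(BJ)/def2-SVP in the gas phase. The last shift is the one against my reference. Set against B3LYP-D3(BJ)/def2-SVP, B3LYP/6-31G(d)//B3LYP-D3(BJ)/def2-SVP raises the barrier, counted from the separated molecules, by 5.0 kcal/mol, both in electronic energy in the gas phase.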